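`C[B:9](C)[CH2:4]/[CH:1]=[CH:5]/c1cccc(Cl)c1`

Question: which bonds change in the step drawn below, and how high is its barrier? Two methyl groups sit on boron B9, and a benzene ring carrying one chlorine sits on C5, on both sides of the reaction: `C[B:9](C)[CH2:4]/[CH:1]=[CH:5]/c1cccc(Cl)c1>>C[B:9](C)[C@H:5](c1cccc(Cl)c1)[CH:1]=[CH2:4]`. As drawn, from left to right, this step is a 1,3-borotropic shift of an allylboron compound.

The reactant, `C[B:9](C)[CH2:4]/[CH:1]=[CH:5]/c1cccc(Cl)c1`, is a neutral borane with three carbon substituents on boron: the two methyl groups and the methylene carbon C4. C4 is joined by a single bond to C1, and C1 is joined by a double bond to C5, so the three carbons form a chain with boron at one end and the aromatic ring at the other. That double bond is drawn trans, with C4 and the ring on opposite sides. C1 and C5 each carry one hydrogen, and C4 carries two. On the ring, the chlorine stands meta to the carbon attached to C5. Neither molecule carries a formal charge, and the two are isomers, with the same atoms joined in a different way.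

Four bonds change, all within the unit of boron and the three chain carbons. B9-C5 forms and B9-C4 breaks. C4-C1 rises to a double bond, and C1-C5 drops to a single bond. No bond to hydrogen changes, and no bond of the aromatic ring or of the methyl groups is on the list of changes.

In the product, `[CH2:4]=[CH:1][C@H:5]([B:9](C)C)c1cccc(Cl)c1`, C5 now bears boron, a hydrogen, the aromatic ring and C1, which makes it a stereocentre, drawn as one configuration. C4 is now a methylene end of a terminal double bond.

In this class one molecule passes through the saddle point; level, geometries and harmonic frequencies: B3LYP-D3(BJ)/def2-SVP; an ideal gas, 298.15 K, 1 atm; barriers count from the reactant at its lowest located minimum. From electronic to Gibbs free energy a barrier adds three changes: zero-point energy, thermal enthalpy, and entropy times minus the temperature. This reaction's barrier: 16.2 kcal/mol in electronic energy, 20.1 kcal/mol in free energy; the correction is +3.9 kcal/mol. One molecule keeps its translation and nearly all its rotation: the entropy term alone comes to +3.7 kcal/mol. 131 reactions of the class are counted: their median correction is +2.8 kcal/mol, and four of five run from +1.4 kcal/mol to +4.1 kcal/mol; here it lies inside that range. Among these reactions a correction of +2.8 kcal/mol brought the electronic barrier to the one in free energy, within a margin of 1.4 kcal/mol, in at least four cases in five. For this reaction the sum is 19.0 kcal/mol, the computed barrier 20.1 kcal/mol: a gap of 1.1 kcal/mol, inside the margin.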